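Look at the structures as drawn. In `[O:7]=[C:2]=[CH:6][C:9](=[O:1])Cl` the carbon C9 carries a chlorine atom, and in `C[C:9](=[O:1])[CH:6]=[C:2]=[O:7]` it carries a methyl group. Everything else is shared: C9 also holds O1 and C6, C6 is joined to C2, and C2 ends the ketene with O7. The partner in both reactions is `C[C:5](=[O:4])c1ccc([N+](=O)[O-])cc1`, whose carbonyl joins C5 to O4.

Which bonds must form? Two: O1-C5 and C2-O4, and the two molecules close into one ring. Where, then, does the change sit? C9 itself is an end of neither bond, but it stands next to O1, one end of the first, and C6 links it to C2, an end of the second.

What would you guess from that alone? The forecaster reasoned that a methyl group would act as a mild donor and leave C2 less electrophilic. The forecaster argued that chlorine would pull density out of the acyl carbonyl and the ketene, and that C2 would then be more receptive to the attacking oxygen. The forecaster expected the chloro member to have the lower barrier and guessed a size for the gap.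

What follows is electronic energy at ωB97M-V/def2-TZVP on geometries from B3LYP-D3(BJ)/def2-SVP in the gas phase wherever nothing else is named, with each barrier counted from the separated molecules. On the order of the two members, the blind forecast that the chloro member would have the lower barrier does not hold: the barrier in electronic energy above the separated molecules at ωB97M-V/def2-TZVP//B3LYP-D3(BJ)/def2-SVP in the gas phase for the chloro member, 4.9 kcal/mol, is higher than that for the methyl member, 3.5 kcal/mol. For the size of the gap, the blind forecast of 2.5 kcal/mol for the gap by which the chloro member would lie below the other, both barriers taken in electronic energy above the separated molecules at ωB97M-V/def2-TZVP//B3LYP-D3(BJ)/def2-SVP in the gas phase, came out 3.9 kcal/mol too large.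

Read from one member to the other, the barrier in electronic energy above the separated molecules at ωB97M-V/def2-TZVP//B3LYP-D3(BJ)/def2-SVP in the gas phase of the chloro member lies 1.4 kcal/mol above that of the methyl member. A second pair of barriers stands beside that one: the barrier in electronic energy above the separated molecules at B3LYP-D3(BJ)/def2-SVP in the gas phase for the chloro member, 0.4 kcal/mol, is higher than that for the methyl member, -2.3 kcal/mol.

What do the two transition states look like? By bond order is meant the Wiberg bond order in the IAO basis, by charge the IAO charge, at B3LYP-D3(BJ)/def2-SVP. The transition state is early in both members. Take O1-C5, the bond whose end O1 sits next to C9. The two members are about the same in the O1-C5 distance, the charge on O1, the charge on C2 and the charge on C5, all at the transition state. Now go round the ring to the other forming bond. C2-O4 at the transition state of the chloro member, 1.76 Å, is shorter than that bond at the transition state of the methyl member, 1.98 Å. What charge does its oxygen carry? The charge on O4 at the transition state of the chloro member, -0.34 e, is more positive than that at the transition state of the methyl member, -0.41 e.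

Now look inside each member and set its two bonds side by side. O1-C5 at the transition state of the chloro member, 2.23 Å, is longer than C2-O4, 1.76 Å, and at the transition state of the chloro member, C2-O4 is further along than O1-C5. In the methyl member, C2-O4 at the transition state of the methyl member, 1.98 Å, is shorter than O1-C5, 2.21 Å.

Where does the step end, once the ring is closed? The reaction energy in electronic energy between the separate, relaxed molecules of the two sides at ωB97M-V/def2-TZVP//B3LYP-D3(BJ)/def2-SVP in the gas phase for the chloro member, -18.9 kcal/mol, is higher than that for the methyl member, -29.2 kcal/mol.

Does the barrier go with the C2-O4 distance at the transition state in this pair?

In this pair the lower barrier in electronic energy above the separated molecules at ωB97M-V/def2-TZVP//B3LYP-D3(BJ)/def2-SVP in the gas phase goes with the longer C2-O4 distance at the transition state.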